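`CC(=O)O[C:6]([CH:5]=[CH2:1])=[CH2:8].O=C[C:4](Br)=[CH2:7]`

Two carbon-carbon bonds have to be made here, C1-C7 and C8-C4, and nothing has to be broken outright. The diene `CC(=O)O[C:6]([CH:5]=[CH2:1])=[CH2:8]` carries an acetoxy group on C6, with C1 and C8 as its two methylene ends. The alkene partner `O=C[C:4](Br)=[CH2:7]` has the bromine and the aldehyde group both on C4, and C7 is its methylene end. When C1-C7 forms and C8-C4 forms, a ring closes. Along the way C1-C5 drops to a single bond, C6-C8 drops to a single bond, C7-C4 drops to a single bond, and C5-C6 rises to a double bond. The product is `CC(=O)O[C:6]1=[CH:5][CH2:1][CH2:7][C@@:4](Br)(C=O)[CH2:8]1`, a cyclohexene in which C4 has become a carbon with four different neighbours, holding bromine and the aldehyde group.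

At the saddle point the reacting atoms form a ring of six atoms, the diene is s-cis and the approach is exo. That structure, and the minima on both sides of it, were optimised at B3LYP-D3(BJ)/def2-SVP in the gas phase. All other levels are single points on those structures.

For anyone who wants to use such a barrier for planning, the practical questions are these. How much does the number depend on the level that is named beside it? What does a change of basis set alone do to it, and what does a change to another method with another basis set do? Before any energy, the convention: the level is B3LYP-D3(BJ)/def2-SVP in the gas phase and the energies are given in electronic energy, unless something else is named; a barrier is counted from the separated molecules.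

The shifts come before the barriers. Keeping the method and swapping only the basis set, in electronic energy in the gas phase, the change from B3LYP-D3(BJ)/def2-SVP to B3LYP-D3(BJ)/6-31G(d)//B3LYP-D3(BJ)/def2-SVP moves the barrier, counted from the separated molecules, by 0.6 kcal/mol, which counts as about the same. Then comes the other level, and here, in electronic energy in the gas phase, the change from B3LYP-D3(BJ)/def2-SVP to ωB97M-V/def2-TZVP//B3LYP-D3(BJ)/def2-SVP raises the barrier, counted from the separated molecules, by 7.7 kcal/mol.

Now the barriers themselves, in the same order of levels. At the geometry's own level the cycloaddition has a barrier in electronic energy above the separated molecules at B3LYP-D3(BJ)/def2-SVP in the gas phase that comes to 9.2 kcal/mol. With the other basis set the calculation gives a barrier in electronic energy above the separated molecules at B3LYP-D3(BJ)/6-31G(d)//B3LYP-D3(BJ)/def2-SVP in the gas phase that comes to 8.6 kcal/mol. The third value is a barrier in electronic energy above the separated molecules at ωB97M-V/def2-TZVP//B3LYP-D3(BJ)/def2-SVP in the gas phase that comes to 17.0 kcal/mol.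

What about the energy of the whole step, from the two separate molecules to the ring? The geometry's own level yields a reaction energy in electronic energy between the separate, relaxed molecules of the two sides at B3LYP-D3(BJ)/def2-SVP in the gas phase that comes to -50.4 kcal/mol. The second level comes with a reaction energy in electronic energy between the separate, relaxed molecules of the two sides at B3LYP-D3(BJ)/6-31G(d)//B3LYP-D3(BJ)/def2-SVP in the gas phase that comes to -51.1 kcal/mol. For the third level the computed result is a reaction energy in electronic energy between the separate, relaxed molecules of the two sides at ωB97M-V/def2-TZVP//B3LYP-D3(BJ)/def2-SVP in the gas phase that comes to -51.9 kcal/mol.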